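`C[c:10]1[n:4][n:9][cH:7][n:2][n:3]1.CO/[CH:8]=[CH:6]/C#N>>CO[C@H:8]1[C@:10]2(C)[N:4]=[N:9][C@@H:7]([N:2]=[N:3]2)[C@@H:6]1C#N`

`C[c:10]1[n:4][n:9][cH:7][n:2][n:3]1.N#C/[CH:6]=[CH:8]/C(F)(F)F>>C[C@@:10]12[N:4]=[N:9][C@@H:7]([N:2]=[N:3]1)[C@H:6](C#N)[C@H:8]2C(F)(F)F`

As drawn, from left to right, either reaction is a Diels-Alder reaction of an azine with an alkene or allene.

The methoxy member and the trifluoromethyl member start from the same azine, a tetrazine: a six-membered ring of four nitrogens and two carbons, C10 and C7. C10 carries a methyl group and C7 a hydrogen. The nitrogens stand in pairs, N4 and N9 on one side of the ring and N3 and N2 on the other. The partner in each case is an alkene with the double bond C8-C6 and a cyano group on C6. Two bonds form in both reactions, C10-C8 and C7-C6, and no bond breaks. C8-C6 drops to a single bond. In the ring, C10-N3, C10-N4, N2-C7 and N9-C7 drop to single bonds, while N3-N2 and N4-N9 rise to double bonds. The one group that is changed stands on C8: a methoxy group, bound through its oxygen, in the methoxy member, and a trifluoromethyl group, bound through its carbon, in the trifluoromethyl member. C8 is a reacting atom: the group sits directly on the alkene carbon that bonds to C10, the ring carbon with the methyl group. The cyano group sits on the other reacting alkene carbon, C6, which bonds to C7. Each product is a bicycle with C10 and C7 as bridgeheads, linked by three two-atom bridges: N4-N9, N3-N2 and C8-C6. All four nitrogens stay in the product.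

A barrier means, for both members, the height above the separated molecules; which barrier is the lower is said only for gaps over 1.0 kcal/mol; the kind of energy and the medium stay the same throughout: electronic energy, in the gas phase; the geometries come from B3LYP-D3(BJ)/def2-SVP for both levels.

At B3LYP/def2-SVP the barrier is 28.8 kcal/mol for the methoxy member and 27.7 kcal/mol for the trifluoromethyl member; the trifluoromethyl member's is the lower by 1.1 kcal/mol.

At B3LYP-D3(BJ)/def2-SVP the calculation gives 18.2 kcal/mol for the methoxy member and 16.7 kcal/mol for the trifluoromethyl member; the gap is 1.5 kcal/mol, and the lower barrier is the trifluoromethyl member's.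

The methoxy member's barrier moves by -10.6 kcal/mol from B3LYP/def2-SVP to B3LYP-D3(BJ)/def2-SVP, the trifluoromethyl member's by -11.0 kcal/mol; the gap between the two, counted as the trifluoromethyl member's barrier less the methoxy member's, changes from -1.1 kcal/mol to -1.5 kcal/mol, by 0.4 kcal/mol.

Across 321 counted pairs of 281 reactions in this class, by size, the median move is 10.9 kcal/mol for a barrier and 0.9 kcal/mol for a gap, and eight gaps of ten move by 2.0 kcal/mol or less; taken over the 212 pairs whose gap is called at B3LYP/def2-SVP: the same order at B3LYP-D3(BJ)/def2-SVP in 145, the other order in 3, too close to call in 64; this pair is among those counted.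

Turning to a further pair of the class, the gap at B3LYP-D3(BJ)/def2-SVP is estimated as the gap at B3LYP/def2-SVP, plus or minus 2.0 kcal/mol in eight cases of ten; against a gap's 0.9 kcal/mol, a barrier's own median move is 10.9 kcal/mol: twice as much or more; the 2.0 kcal/mol comes from the spread of the gaps' moves and says nothing of the error of either level.

Worked on this pair: a move of 0.4 kcal/mol, within the allowance of 2.0 kcal/mol; the order of the two holds, with the trifluoromethyl member the lower at B3LYP/def2-SVP as at B3LYP-D3(BJ)/def2-SVP.

How often such an estimate holds was counted on some computed cases of the class; for further cases it may hold less often.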